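`C/[CH:1]=[CH:9]/[C:3](C)(N)[OH:4]>>C[C:3](N)=[O:4].C[C:1]#[CH:9].[H][H]` Drawn out, this is a propenyl chain carrying a carbon that holds a methyl, an amino and a hydroxyl group, and it falls apart into acetamide, propyne and dihydrogen. H4-H1 forms; C1-H1, C3-C9 and O4-H4 break. Is it the hydrogen on the methyl-bearing alkene carbon whose charge changes by the greatest amount on the way to the transition state?

The reactant with its labels is `C/[CH:1]=[CH:9]/[C:3](C)(N)[OH:4]`, and the three products are `C[C:3](N)=[O:4]`, `C[C:1]#[CH:9]` and `[H][H]`. In the calculation, at the product end of the path the product molecules lie side by side in one complex.

The IAO charges on the named atoms, at B3LYP-D3(BJ)/def2-SVP, in e, each at the reactant end of the path, at the transition state and at the product end: H1 0.14, -0.08, -0.04; C1 -0.12, 0.01, -0.01; C9 -0.17, -0.31, -0.25; C3 0.33, 0.42, 0.44; O4 -0.55, -0.46, -0.49; H4 0.34, 0.17, 0.02. H1 is the vinyl hydrogen on the alkene carbon that also holds the methyl group, and among the named atoms H1 has become more negative by 0.22 e on the way to the transition state, more than any other. C1 is that alkene carbon itself, the one that ends as the methyl-bearing carbon of propyne, and among the named atoms C1 has become more positive by 0.13 e on the way to the transition state, more than any other.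

Bond by bond, the Wiberg order (IAO basis, at B3LYP-D3(BJ)/def2-SVP) at the reactant end of the path, the transition state, the product end: H4-H1 0.00, 0.54, 0.98; C1-H1 0.93, 0.29, 0.00; C3-C9 0.97, 0.29, 0.00; O4-H4 0.85, 0.33, 0.02; C9-C1 1.93, 2.46, 2.86; C3-O4 0.95, 1.43, 1.71. C3-C9 ties the carbon with the amino and hydroxyl groups to the alkene, H4-H1 is the bond of the departing dihydrogen, and of the bonds that form or break, C3-C9, which breaks, has come furthest at the transition state, 70% of its change in bond order, and H4-H1, which forms, least, 55%. The synchronicity at the transition state is 0.94: it is counted only over the bonds that form or break (H4-H1, C1-H1, C3-C9 and O4-H4), not over those that only change their order, and 1 would mean that all of them have gone through the same share of their change in bond order. The Wiberg orders of an atom's own changing bonds, summed at the reactant end of the path, then at the transition state, then at the product end: H1 (H4-H1 and C1-H1): 0.93, 0.83, 0.98, with its lowest value at the transition state; C1 (C1-H1 and C9-C1): 2.86, 2.75, 2.86, with its lowest value at the transition state.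

With the reacting atoms of the hydroxyl group, the alkene and the carbon between them arranged in a ring of six at the transition state, the computed climb comes out as a 94.3 kcal/mol barrier in electronic energy above the minimum at the reactant end of the path at ωB97M-V/def2-TZVP//B3LYP-D3(BJ)/def2-SVP in the gas phase.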